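At the sight of `C[CH:4]=[N+:8]=[N-:3].COC[C:5]#[CH:1]>>COC[C:5]1=[CH:1][C@H:4](C)[N:8]=[N:3]1`, the forecaster thought of a dipole closing onto a triple bond, with the carbon C4 and the terminal nitrogen N3 as its reacting ends. The step drawn here, read from left to right, is a 1,3-dipolar cycloaddition of a diazo compound to an alkyne. Partner A is `C[CH:4]=[N+:8]=[N-:3]`, which bears N3, C4 and N8, and partner B is `[CH:1]#[C:5]COC`, which bears C1 and C5. What can be read from the drawing alone? Two bonds must form, C4-C1 and N3-C5, and the drawn product closes a ring of five atoms: C5, C1, C4, N8 and N3. That ring carries a methyl group on C4 and a methoxymethyl group on C5, and C1-C5 and N8-N3 are drawn double in it.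

Everything beyond the drawing had to be reasoned. The forecaster judged C4 to be the nucleophilic end of the dipole. The forecaster reasoned that the methyl group would heighten this character and bring the barrier below that of the parent pair. The forecaster assumed an unactivated alkyne, and it expected the methoxymethyl group to do little either way. For the lengths, the forecaster reasoned that C1 would carry the larger coefficient of the accepting orbital. The C4-C1 contact should then be the dominant one, and the forecaster expected a noticeably uneven geometry. The forecaster, mistaking the reactant's linear diazo group for a bent one, reasoned that a bent, polarizable dipole in a strongly exothermic step should reach an early transition state with long forming bonds.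

What must be settled before any length means something? There has to be a single saddle point to measure. The path runs in one stage. How long, then, is the carbon-carbon contact there? The optimised structure has a C4-C1 distance of 2.22 Å at the transition state, and the forecast of 2.22 Å for C4-C1 came out exactly right, which counts as a hit. At the nitrogen end of the new ring, the same structure shows an N3-C5 distance of 2.41 Å; the forecast of 2.48 Å for N3-C5 came out 0.07 Å too long, which counts as a hit. Distance needs a reference, so what do the finished bonds look like? The product end of the path supplies a C4-C1 distance of 1.49 Å at the product end of the path and an N3-C5 distance of 1.43 Å.

Distance is still a proxy, so how much bond exists at the saddle point? By bond order is meant the Wiberg bond order in the IAO basis, by charge the IAO charge, at B3LYP-D3(BJ)/def2-SVP. In these terms the structure carries a C4-C1 bond order of 0.30 at the transition state and an N3-C5 bond order of 0.21. Within the old frameworks it keeps a C1-C5 bond order of 2.58, an N8-N3 bond order of 2.29 and a C4-N8 bond order of 1.31. Measured along the path, C4-C1 stands at 29% of its change in bond order, and N3-C5 stands at 19% of its change in bond order. The two forming bonds have made 24% of their change in bond order on average, and the blind forecast that the transition state would be early holds: the transition state is early.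

Which way does charge travel between the two molecules? Partner A has given up 0.12 e of charge at the transition state, and partner B has taken up 0.12 e of charge at the transition state. Where on the dipole can that be seen? The path starts from C4 with a charge of -0.24 e at the reactant end of the path and arrives at C4 with a charge of -0.12 e at the transition state. The terminal nitrogen goes from N3 with a charge of -0.17 e at the reactant end of the path to N3 with a charge of -0.12 e at the transition state.

Do the orbitals single out one direction for this transfer? The calculation places the HOMO of partner A at -5.7 eV at B3LYP-D3(BJ)/def2-SVP and the LUMO of partner A at -1.2 eV at B3LYP-D3(BJ)/def2-SVP. On the other molecule stand the HOMO of partner B at -7.4 eV at B3LYP-D3(BJ)/def2-SVP and the LUMO of partner B at 0.6 eV at B3LYP-D3(BJ)/def2-SVP. The gap from the HOMO of partner A to the LUMO of partner B at B3LYP-D3(BJ)/def2-SVP, 6.3 eV, and the gap from the HOMO of partner B to the LUMO of partner A at B3LYP-D3(BJ)/def2-SVP, 6.2 eV, are about the same.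

Now the energies, and a sceptic asks what they are counted from. Unless the sentence names something else, read every energy as electronic energy at PBE0-D3(BJ)/def2-TZVP on geometries from B3LYP-D3(BJ)/def2-SVP in the gas phase and every barrier as measured from the separated molecules. What lies at the end of the path? The two sides are separated by a reaction energy that comes to -63.6 kcal/mol in electronic energy between the separate, relaxed molecules of the two sides at PBE0-D3(BJ)/def2-TZVP//B3LYP-D3(BJ)/def2-SVP in the gas phase. What is the price of reshaping the molecules on the way up? The dipole side asks 14.6 kcal/mol of electronic energy to distort partner A into its transition-state shape at B3LYP-D3(BJ)/def2-SVP in the gas phase. The other side asks 7.5 kcal/mol of electronic energy to distort partner B into its transition-state shape at B3LYP-D3(BJ)/def2-SVP in the gas phase. Against these costs stands an electronic interaction energy of -13.0 kcal/mol between the two distorted partners at the transition state at B3LYP-D3(BJ)/def2-SVP in the gas phase. The 14.6 kcal/mol of electronic energy to distort partner A, the 7.5 kcal/mol of electronic energy to distort partner B and the electronic interaction energy of -13.0 kcal/mol between them add up to the barrier of 9.1 kcal/mol in electronic energy above the separated molecules at B3LYP-D3(BJ)/def2-SVP in the gas phase. One question remains, the height of the climb itself, and the calculation gives a barrier of 9.7 kcal/mol in electronic energy above the separated molecules at PBE0-D3(BJ)/def2-TZVP//B3LYP-D3(BJ)/def2-SVP in the gas phase. The blind forecast of 13.5 kcal/mol for the barrier in electronic energy above the separated molecules at PBE0-D3(BJ)/def2-TZVP//B3LYP-D3(BJ)/def2-SVP in the gas phase came out 3.8 kcal/mol too high.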